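I read the drawing first. The reaction as drawn for the nitro member is `[N-:9]=[N+:6]=[O:2].C/[CH:4]=[CH:1]\[N+](=O)[O-]>>C[C@H:4]1[O:2][N:6]=[N:9][C@H:1]1[N+](=O)[O-]`. The dipole is nitrous oxide, `[N-:9]=[N+:6]=[O:2]`, and its ends are O2 and N9. C4 carries a methyl group in both members. C1 carries the group that varies. In the nitro member the nitro group sits directly on C1. In the cyanomethyl member, `C/[CH:4]=[CH:1]\CC#N`, a methylene stands between C1 and the cyano group. Two bonds form, O2-C4 and N9-C1, and the product is a five-membered ring. C1 takes one of the new bonds. I commit to that: the change sits on a reacting atom, or one step away from it.

What would the forecaster say? The forecaster reasoned that nitrous oxide would behave as an electrophilic dipole. It reasoned that the barrier would fall with an electron-rich alkene and rise with an electron-poor one. The forecaster expected the cyano group to withdraw only inductively from one carbon away. The forecaster thought the nitro group would pull density out of the double bond. The forecaster expected the cyanomethyl member to have the lower barrier. It guessed a size for the gap too.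

The setting, unless another is named: electronic energy, ωB97M-V/def2-TZVP//B3LYP-D3(BJ)/def2-SVP, the gas phase, with a barrier measured from the separated molecules. The order of the pair: the blind forecast that the cyanomethyl member would have the lower barrier holds: the barrier in electronic energy above the separated molecules at ωB97M-V/def2-TZVP//B3LYP-D3(BJ)/def2-SVP in the gas phase for the cyanomethyl member, 27.7 kcal/mol, is lower than that for the nitro member, 29.6 kcal/mol. On the size of the separation, the blind forecast of 4.0 kcal/mol for the gap by which the cyanomethyl member would lie below the other, both barriers taken in electronic energy above the separated molecules at ωB97M-V/def2-TZVP//B3LYP-D3(BJ)/def2-SVP in the gas phase, came out 2.1 kcal/mol too large. From one member to the other, the barrier in electronic energy above the separated molecules at ωB97M-V/def2-TZVP//B3LYP-D3(BJ)/def2-SVP in the gas phase of the nitro member lies 1.9 kcal/mol above that of the cyanomethyl member.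

Now I look at each transition state. The group sits on C1. I ask about N9-C1 next. The charges are IAO charges and the bond orders are of Wiberg's kind, in the IAO basis, at B3LYP-D3(BJ)/def2-SVP. The two members are about the same in the N9-C1 distance, the charge on O2, the charge on C4 and the charge on C1, all at the transition state.

Now O2-C4, the bond at the carbon with the methyl group. O2-C4 at the transition state of the nitro member, 2.01 Å, is shorter than that bond at the transition state of the cyanomethyl member, 2.10 Å.

Then N9, the atom that bonds to C1. The charge on N9 at the transition state of the nitro member, -0.14 e, is more positive than that at the transition state of the cyanomethyl member, -0.17 e.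

Where does each member stand on the path? The transition state of the nitro member is central, and the transition state of the cyanomethyl member is early.

Where does the step end? The reaction energy in electronic energy between the separate, relaxed molecules of the two sides at ωB97M-V/def2-TZVP//B3LYP-D3(BJ)/def2-SVP in the gas phase for the cyanomethyl member, -13.3 kcal/mol, is lower than that for the nitro member, -9.1 kcal/mol.

A second pair of barriers comes next: the barrier in electronic energy above the separated molecules at B3LYP-D3(BJ)/def2-SVP in the gas phase for the nitro member, 25.4 kcal/mol, is higher than that for the cyanomethyl member, 22.3 kcal/mol.

Does the O2-C4 distance at the transition state go along with the barrier here?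

In this pair the lower barrier in electronic energy above the separated molecules at ωB97M-V/def2-TZVP//B3LYP-D3(BJ)/def2-SVP in the gas phase goes with the longer O2-C4 distance at the transition state.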